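Which bonds change in `CC[C:2](C)=[N+:3]=[N-:7].[CH:6]#[CH:5]>>CC[C@@:2]1(C)[N:3]=[N:7][CH:5]=[CH:6]1`, and what does the barrier of this step come to in two kinds of calculation? C2-C6 and N7-C5 have to be made. Bond order has to be given up elsewhere: C2-N3 drops to a single bond and C6-C5 drops to a double bond. As drawn, from left to right, this step is a 1,3-dipolar cycloaddition of a diazo compound to an alkyne.

The diazo compound is `CC[C:2](C)=[N+:3]=[N-:7]`. Its C2 bears a methyl group and an ethyl group and is drawn with a double bond to N3; N3 carries the formal positive charge, and the terminal N7 carries the formal negative charge. N3-N7 is drawn as a double bond here and again in the product, so the drawings show no change in that bond. The alkyne is `[CH:6]#[CH:5]`, the parent ethyne: C6 and C5 are joined by a triple bond and each bears one hydrogen, with no further group on either carbon. C2 is the carbon end of the diazo unit and N7 its nitrogen end, so the two new bonds join the ends of that three-atom unit to the two ends of the alkyne: C2 to C6, and N7 to C5. At the saddle point the reacting atoms form a ring of five atoms.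

The product is `CC[C@@:2]1(C)[N:3]=[N:7][CH:5]=[CH:6]1`, a five-membered ring in which both formal charges are gone. C2 now bears the methyl group, the ethyl group, N3 and C6, four different groups, and is drawn with a defined configuration; C5 now bears N7, and C6 and C5 each still bear one hydrogen.

Counted from the separated molecules: electronic energies, gas phase, geometries from B3LYP-D3(BJ)/def2-SVP throughout. -1.3 kcal/mol: by so much this step's barrier moves from M06-2X/def2-TZVP, 13.0 kcal/mol, to ωB97M-V/def2-TZVP, 11.7 kcal/mol. Over 226 steps of the class, computed alike, that change has a median of -1.9 kcal/mol; its middle eight tenths run from -2.4 kcal/mol to -1.4 kcal/mol: this step lies over the upper end of that span. Add the class's median to a barrier at M06-2X/def2-TZVP: in eight of ten or more of these steps the sum lay within 0.5 kcal/mol of the barrier at ωB97M-V/def2-TZVP; on a next step of the class allow for as much. Tried on this step: 11.1 kcal/mol expected, 11.7 kcal/mol found at ωB97M-V/def2-TZVP: off by 0.6 kcal/mol, outside the allowance.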